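How much of the one new bond in this step is in place at the transition state? The reaction as drawn is `CC(C)(C)[C:3](=[O:9])[N-:8][N+:1]#[C:6]c1cccc(Cl)c1>>CC(C)(C)[c:3]1[o:9][c:6](-c2cccc(Cl)c2)[n:1][n:8]1`. The step drawn here, read from left to right, is a ring closure of an N-acyl nitrile imine to a 1,3,4-oxadiazole.

Read the two sides. On the left stands an open chain. A tert-butyl group sits on C3, which carries O9 as a carbonyl oxygen and is joined to N8. N8 is drawn with a minus sign and is joined to N1, which is drawn with a plus sign and is triple-bonded to C6. C6 carries the chlorophenyl group. On the right, C3, O9, C6, N1 and N8 make a five-membered ring. C6-O9 forms, and no bond breaks as drawn. C3-O9 drops to a single bond, N8-C3 rises to a double bond, and C6-N1, triple on the left, is drawn double in the ring.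

What has to be known? How long is the new bond at the saddle point, how far has each bond changed, and has charge moved between C6 and O9?

The optimised saddle point, with a single imaginary frequency of 191i cm-1, has C6-O9 at 2.31 Å at the transition state. The finished ring has C6-O9 at 1.36 Å at the product end of the path. For the bonds themselves, by bond order is meant the Wiberg bond order in the IAO basis, by charge the IAO charge, at B3LYP-D3(BJ)/def2-SVP. The saddle point has C6-O9 with a bond order of 0.21 at the transition state, and C6-O9 has covered 16% of the way to its product bond order. What of the three bonds that must reorganise? The calculation has C6-N1 with a bond order of 2.20, N8-C3 with a bond order of 1.21 and C3-O9 with a bond order of 1.64.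

Now the two atoms that bond. C6 starts with a charge of 0.09 e on C6 at the reactant end of the path and then has a charge of 0.18 e on C6 at the transition state. O9 starts with a charge of -0.47 e on O9 at the reactant end of the path and then has a charge of -0.46 e on O9 at the transition state.

Where does this point lie on the path? The transition state is early, and the path has a single stage.

How high is the climb, and where does the step end? For the energies, energies are given in electronic energy at ωB97M-V/def2-TZVP//B3LYP-D3(BJ)/def2-SVP in the gas phase and a barrier is counted from the reactant at its lowest located minimum, unless something else is named. The climb comes out as a 4.9 kcal/mol barrier at ωB97M-V/def2-TZVP//B3LYP-D3(BJ)/def2-SVP in the gas phase, in electronic energy, above the reactant at its lowest located minimum. The step closes with a -43.2 kcal/mol reaction energy at ωB97M-V/def2-TZVP//B3LYP-D3(BJ)/def2-SVP in the gas phase, in electronic energy, between the reactant and the product, each at its lowest located minimum.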